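Start with the groups on the drawing, `N#C[c:7]1[cH:5][cH:2]o[cH:3]1.COC[C:1](C)=[S:4]>>COC[C@:1]1(C)[C@H:2]2O[C@H:3]([C:7](C#N)=[CH:5]2)[S:4]1`: the furan carries a cyano group on C7, right beside its reacting carbon C3, while its other reacting carbon, C2, bears hydrogen and has the CH carbon C5 as its neighbour. The step drawn here, read from left to right, is a hetero-Diels-Alder reaction of a diene with a thiocarbonyl compound. The furan brings the four carbons C2, C5, C7 and C3, with the ring oxygen joining C2 to C3. The partner brings the carbon-sulfur double bond C1-S4, and its carbon C1 carries a methyl group and a methoxymethyl group. The new bond C2-C1 forms at one end of the furan, and the new bond C3-S4 forms at the other. C1-S4 drops to a single bond. C2-C5 and C7-C3 each drop to a single bond, and C5-C7 rises to a double bond. In the product, oxygen bridges C2 and C3, sulfur links C3 to C1, and C1 bears four carbon or sulfur neighbours with no hydrogen. Electronic energies in the gas phase, barriers from the separated molecules; both levels on geometries from B3LYP-D3(BJ)/def2-SVP. The barrier of this step: 6.4 kcal/mol at B3LYP-D3(BJ)/def2-SVP; 10.5 kcal/mol at ωB97M-V/def2-TZVP; the move, +4.1 kcal/mol. Eight of ten of the 148 steps of its class computed alike show a move between +3.9 kcal/mol and +7.2 kcal/mol, with a median of +6.1 kcal/mol: this step lies inside that span. For a next step computed alike expect the barrier at ωB97M-V/def2-TZVP within 2.2 kcal/mol of its barrier at B3LYP-D3(BJ)/def2-SVP plus the class's median: the sum lay that near in eight of ten or more of the steps counted. With no median added, this step's two barriers, 6.4 kcal/mol and 10.5 kcal/mol, are 4.1 kcal/mol apart; the class's median added gives a sum of 12.5 kcal/mol, 2.0 kcal/mol away: within the allowance. This step is not among the 148 steps counted.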